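Which bonds have to be made and which broken, by their atom labels, in `C[n:9]1[n:8][n:6][c:1](CC2OCCO2)[n:4]1>>C[N-:9][N+:4]#[C:1]CC1OCCO1.[N:8]#[N:6]`?

The step drawn here, read from left to right, is a loss of dinitrogen from a 2-substituted tetrazole to a nitrile imine.

Two bonds break: C1-N6 and N9-N8. No pair of atoms that stands apart on the left is joined on the right.

What is the molecule on the left? It is a five-membered ring of N9, N8, N6, C1 and N4, with four nitrogens and one carbon. N9 carries a methyl group. C1 carries a methylene group, and that methylene is joined to the carbon between the two oxygens of a dioxolane ring. N8, N6 and N4 carry no substituent.

What stands on the right? There are two molecules. One is dinitrogen, made of N8 and N6, with N8-N6 drawn as a triple bond. The other is an open chain: the methyl group on N9, then N4, then C1, then the methylene group with its dioxolane ring. In this chain C1-N4 is drawn as a triple bond.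

Where do the formal charges lie? The ring on the left is drawn with none. On the right, N9 carries a negative formal charge and N4 a positive one, and dinitrogen carries none.

By reaction energy is meant the difference between the separate, relaxed molecules of the two sides; the two levels differ in how the energy is computed, not in the structures: the geometries are those of B3LYP-D3(BJ)/def2-SVP; the energies are electronic, in the gas phase.

At B3LYP-D3(BJ)/def2-SVP this step's reaction energy is 25.2 kcal/mol; at B3LYP-D3(BJ)/def2-TZVP it is 18.3 kcal/mol, a shift of -6.9 kcal/mol.

Over 274 counted steps of this class, the median shift is -7.1 kcal/mol, with eight of ten between -7.6 kcal/mol and -6.4 kcal/mol; this step is among those counted and lies inside that span.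

As to a further step of the class, the estimate of the reaction energy at B3LYP-D3(BJ)/def2-TZVP is the value at B3LYP-D3(BJ)/def2-SVP less 7.1 kcal/mol, usually to within 0.7 kcal/mol, as far as that span reaches from the median; what the margin covers is the shift's spread among the counted steps, not the error of either level.

For this step the rule yields 25.2 kcal/mol less 7.1 kcal/mol, that is 18.1 kcal/mol; at B3LYP-D3(BJ)/def2-TZVP the calculation gives 18.3 kcal/mol, a gap of 0.2 kcal/mol, inside the margin.

How often such an estimate holds was counted on some computed cases of the class; for further cases it may hold less often.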